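`CCOC(=O)[C@@H:4]([CH:3]=[CH2:9])[N+:5](C)(C)[O-:2]`

What does it do to the barrier of this shift when an ethoxycarbonyl group stands on C4 in place of an isopropyl group?

Good question, and we can begin with the drawings. Here is the ethoxycarbonyl member: `CCOC(=O)[C@@H:4]([CH:3]=[CH2:9])[N+:5](C)(C)[O-:2]>>CCOC(=O)/[CH:4]=[CH:3]/[CH2:9][O:2][N:5](C)C`. Here is the isopropyl member: `CC(C)[C@H:4]([CH:3]=[CH2:9])[N+:5](C)(C)[O-:2]>>CC(C)/[CH:4]=[CH:3]/[CH2:9][O:2][N:5](C)C`. In both, C4 carries N5, and N5 carries two methyl groups and the oxygen O2. Beside C4 stands C3, joined by its double bond to the end carbon C9. The one group that differs sits directly on C4, an atom that loses a bond. As drawn, the bond C9-O2 forms and the bond C4-N5 breaks in the same step. C3-C4 rises to a double bond and C9-C3 drops to a single bond. C4 starts as a saturated carbon and ends as an alkene carbon that still bears the varied group.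

What would one look for from the structures alone? The forecaster reasoned that C4 would already be alkene-like at the transition state. It expected the ester carbonyl to conjugate with the growing C3-C4 double bond and stabilize the transition state. It thought the isopropyl group would offer nothing of this kind. The forecaster also argued that an ester beside the positive nitrogen would raise the reactant. It reasoned that an alkyl group would leave its reactant comparatively low, and that the barrier counted from there would be taller. The forecaster concluded that the ethoxycarbonyl member should have the lower barrier. It also guessed a size for the gap.

Energies are given in electronic energy at ωB97M-V/def2-TZVP//B3LYP-D3(BJ)/def2-SVP in the gas phase and a barrier is counted from the reactant at its lowest located minimum, unless something else is named. The blind forecast that the ethoxycarbonyl member would have the lower barrier holds: the barrier in electronic energy above the reactant at its lowest located minimum at ωB97M-V/def2-TZVP//B3LYP-D3(BJ)/def2-SVP in the gas phase for the isopropyl member, 20.1 kcal/mol, is higher than that for the ethoxycarbonyl member, 12.1 kcal/mol. Turning to the size of the gap, the blind forecast of 2.5 kcal/mol for the gap by which the ethoxycarbonyl member would lie below the other, both barriers taken in electronic energy above the reactant at its lowest located minimum at ωB97M-V/def2-TZVP//B3LYP-D3(BJ)/def2-SVP in the gas phase, came out 5.5 kcal/mol too small. Side by side, the barrier in electronic energy above the reactant at its lowest located minimum at ωB97M-V/def2-TZVP//B3LYP-D3(BJ)/def2-SVP in the gas phase of the ethoxycarbonyl member lies 8.0 kcal/mol below that of the isopropyl member.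

Now take each transition state in turn, and judge for yourself what you see. By bond order is meant the Wiberg bond order in the IAO basis, by charge the IAO charge, at B3LYP-D3(BJ)/def2-SVP. The varied group stands on C4. The bond to ask about next is C4-N5, with the forming bond C9-O2 beside it. At the transition state of the ethoxycarbonyl member, C4-N5 is further along than C9-O2, and at the transition state of the isopropyl member, C9-O2 is less advanced than C4-N5. As for the place along the path, the transition state is early in both members. How evenly do the two bonds change? The synchronicity at the transition state of the ethoxycarbonyl member, 0.32, is smaller than that at the transition state of the isopropyl member, 0.58.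

Now look at the atoms themselves. At the two ends of the breaking bond, the charge on C4 at the transition state of the isopropyl member, -0.09 e, is more positive than that at the transition state of the ethoxycarbonyl member, -0.15 e, while the charge on N5 at the transition state of the isopropyl member, 0.19 e, is more negative than that at the transition state of the ethoxycarbonyl member, 0.26 e. The carbon that takes up the oxygen is C9, and there the charge on C9 at the transition state of the ethoxycarbonyl member, -0.24 e, is more negative than that at the transition state of the isopropyl member, -0.21 e. Then the product side: the reaction energy in electronic energy between the reactant and the product, each at its lowest located minimum at ωB97M-V/def2-TZVP//B3LYP-D3(BJ)/def2-SVP in the gas phase for the isopropyl member, -14.5 kcal/mol, is higher than that for the ethoxycarbonyl member, -16.7 kcal/mol.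

How far have the two bonds come at each transition state? The mean share of their change in bond order that the two forming and breaking bonds have made at the transition state of the ethoxycarbonyl member, 21%, is smaller than that at the transition state of the isopropyl member, 37%. Does that share go along with the barrier in this pair?

In this pair the lower barrier in electronic energy above the reactant at its lowest located minimum at ωB97M-V/def2-TZVP//B3LYP-D3(BJ)/def2-SVP in the gas phase goes with the smaller mean share of their change in bond order that the two forming and breaking bonds have made at the transition state.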